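`FC(F)(F)O[C:7]1=[CH:2][CH2:6]O[CH2:9]1>>FC(F)(F)O[c:7]1[cH:2][cH:6]o[cH:9]1.[H][H]`

`Clc1ccccc1[C:7]1=[CH:2][CH2:6]O[CH2:9]1>>Clc1ccccc1-[c:7]1[cH:2][cH:6]o[cH:9]1.[H][H]`

One class holds both reactions shown: taken from left to right as drawn, either one is a loss of dihydrogen from a five-membered ring (a 1,4-elimination across the ring).

The single change between the two structures is the group on C7: the trifluoromethoxy member carries a trifluoromethoxy group there, bonded through its oxygen, and the 2-chlorophenyl member carries a 2-chlorophenyl group, bonded through a ring carbon whose neighbour in the benzene ring bears the chlorine. On the left-hand side of each reaction stands one molecule, a five-membered ring of four carbons and one oxygen, with a methylene carbon on each side of that oxygen, C6 and C9, and a double bond between C2 and C7. On the right-hand side stand two molecules: a substituted furan, in which C6 and C9 each bear one hydrogen, and dihydrogen. In both members, the H6-H9 bond forms and two bonds break, H6-C6 and C9-H9. With the furan ring drawn in alternating bonds, C6-C2 rises to a double bond, C7-C9 rises to a double bond, and C2-C7 drops to a single bond. On each side the group sits on C7, an atom of both C2-C7 and C7-C9. C7 is next to C9, the carbon that loses H9, and C6, the carbon that loses H6, lies two bonds from C7 by way of C2.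

The structures of reactants and products were optimised once, at B3LYP-D3(BJ)/def2-SVP, and their harmonic frequencies come from that level too; the reaction energies compared come from the single level B3LYP-D3(BJ)/def2-SVP, for the gas phase; a reaction energy is, for both members, the difference between the separate, relaxed molecules of the two sides, left-hand side subtracted from right-hand side; two reaction energies within 1.0 kcal/mol of each other are too close to call; otherwise the more negative one is named as the lower; zero-point correction means adding, for each molecule, the energy that its harmonic vibrations keep at absolute zero.

The trifluoromethoxy member's reaction energy in electronic energy amounts to 15.7 kcal/mol, the 2-chlorophenyl member's to 12.8 kcal/mol; the 2-chlorophenyl member's reaction energy is the lower of the two, by 2.9 kcal/mol.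

In the zero-point-corrected energy, 8.0 kcal/mol is computed as the reaction energy of the trifluoromethoxy member, 5.1 kcal/mol as that of the 2-chlorophenyl member; the 2-chlorophenyl member's reaction energy is the lower of the two, by 2.9 kcal/mol.

On paper, the 2-chlorophenyl member's reaction forwards and the trifluoromethoxy member's backwards add up to an exchange, whose energy is the 2-chlorophenyl member's reaction energy less the trifluoromethoxy member's.

On going from electronic energy to the zero-point-corrected energy the reaction energy of the trifluoromethoxy member shifts by -7.7 kcal/mol, the one of the 2-chlorophenyl member by -7.7 kcal/mol; the difference is -2.9 kcal/mol both times: unchanged to the tenth.

Within the class (213 counted pairs from 178 reactions), one reaction energy shifts by 7.7 kcal/mol and a pair's difference by 0.1 kcal/mol (median sizes); in eight pairs out of ten the difference changes by 0.1 kcal/mol at most; 88 pairs can be ranked in electronic energy, and in the zero-point-corrected energy the ranking is unchanged in 80, reversed in none and lost, as too close, in 8; that count includes this pair.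

If the pair is a new one of this class, estimate the difference in the zero-point-corrected energy by the one in electronic energy; eight times out of ten the two lie within 0.1 kcal/mol; the ranking is kept in 80 of 88 ranked pairs; one reaction energy alone shifts by 7.7 kcal/mol in the median, at least double the 0.1 kcal/mol of a difference; agreement between the two settings is counted; the accuracy of the harmonic treatment is a separate matter.

The rule holds exactly here: the difference is the same to the tenth at both settings; in electronic energy as in the zero-point-corrected energy, the lower reaction energy belongs to the 2-chlorophenyl member.

How often such an estimate holds was counted on some computed cases of the class; for further cases it may hold less often.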